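`C[CH:6]=[N+:7]=[N-:1].CC(=O)[C:5]1=[CH:3]C(=O)C=CC1=O`

The ring of atoms in which the bonds change is, at the saddle point, a ring of five atoms, C6, N7, N1, C3 and C5, in the reaction drawn as `C[CH:6]=[N+:7]=[N-:1].CC(=O)[C:5]1=[CH:3]C(=O)C=CC1=O>>CC(=O)[C@:5]12C(=O)C=CC(=O)[C@H:3]1[N:1]=[N:7][C@H:6]2C`. As drawn, from left to right, this step is a 1,3-dipolar cycloaddition of a diazo compound to an alkene.

I read this the way I read any pair of substrates drawn on a page: name the two molecules, then go round the reacting atoms and note what is attached to each. The left-hand partner, `C[CH:6]=[N+:7]=[N-:1]`, is diazoethane. Its reacting chain runs C6, N7, N1, with a formal plus charge on N7 and a formal minus charge on N1. Besides N7, C6 carries one hydrogen and a methyl group.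

The right-hand partner, `CC(=O)[C:5]1=[CH:3]C(=O)C=CC1=O`, is acetylbenzoquinone, a six-membered carbon ring with two ring carbonyl groups and two ring double bonds. The double bond that reacts is C5-C3. C5 bears the acetyl group, and its other ring neighbour is a ring carbonyl carbon. C3 bears one hydrogen, and its other ring neighbour is the second ring carbonyl carbon. Each end of this double bond therefore sits next to a ring carbonyl group, and C5 has the acetyl carbonyl attached as well.

Now the bonds. Two bonds form. C6-C5 is a new bond from the diazo carbon to the ring carbon with the acetyl group. N1-C3 is a new bond from the end nitrogen to the ring carbon with the hydrogen. C6-N7 drops to a single bond, and C5-C3 drops to a single bond. N7-N1 is drawn as a double bond on both sides of the arrow.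

The product, `CC(=O)[C@:5]12C(=O)C=CC(=O)[C@H:3]1[N:1]=[N:7][C@H:6]2C`, carries no formal charges. Its new ring runs C5, C3, N1, N7, C6 and shares C5-C3 with the old carbon ring. C5 now has four carbon neighbours: the acetyl carbon, a ring carbonyl carbon, C3 and C6. C3 holds its hydrogen, a ring carbonyl carbon, C5 and N1. C6 holds its hydrogen, its methyl group, C5 and N7. The acetyl group, both ring carbonyl groups and the second ring double bond stand unchanged in the drawing, and C5, C3 and C6 are each drawn with a defined configuration.

A bond's progress is the share made of its change in Wiberg bond order from end to end of the path; the energies, electronic, in the gas phase, at B3LYP-D3(BJ)/def2-SVP, count from the complex of the two partners. 10.6 kcal/mol up to the saddle point, -14.9 kcal/mol from end to end of the path. The saddle point in numbers: C6-C5 2.23 Å (bond order 0.35) and N1-C3 2.07 Å (bond order 0.41). The 657 steps of its class, computed alike, have a median of 34% for how far the two forming bonds have come at the saddle point, and eight of ten lie between 27% and 39%; here it is 38% on the mean: this step lies at the upper edge of that span, within a point of its end. Of these steps the half with a reaction energy of -23.3 kcal/mol or under has its saddle points at a median of 32%, the other half at 37%: in this class the bonds have come less far at the saddle points of the more downhill steps; this step is of the less downhill half. Three classes, computed alike and ordered by their median reaction energies, each with that median and, behind it, the median of how far the bonds have come at its saddle points: a 1,3-dipolar cycloaddition of a nitrile imine to an alkyne, 149 steps: -107.9 kcal/mol, 15%; this step's class, 657 steps: -23.3 kcal/mol, 34%; a Nazarov cyclisation, 34 steps: -2.8 kcal/mol, 45%. Eight of ten or more of the steps of this step's class keep within 7 points of its median; allow for as much on a next step of the class; less far the more downhill that next step is. For steps of this kind the more reliable ωB97M-V/def2-TZVP puts the reaction energy about 8 kcal/mol lower than B3LYP-D3(BJ)/def2-SVP does, which would make it about -23 kcal/mol for this step. At ωB97M-V/def2-TZVP the median reaction energy for this step's class would be about -31 kcal/mol in place of -23.3 kcal/mol.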